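Start with what you can see in the six-membered ring of `C[C:8]1=[CH:7][CH2:9][CH:1]=[C:5](Br)[CH2:11]1`. Two ring carbons, C9 and C11, carry the reacting hydrogens H9 and H11. C11 stands between C8, which bears the methyl group, and C5, which bears the bromine. C9 stands between C7 and C1, and these two carry no substituent. Now write out the whole step: `C[C:8]1=[CH:7][CH2:9][CH:1]=[C:5](Br)[CH2:11]1>>C[c:8]1[cH:7][cH:9][cH:1][c:5](Br)[cH:11]1.[H][H]`. As drawn, from left to right, this step is a loss of dihydrogen from a cyclohexa-1,4-diene to an arene. Which bonds change? C9-H9 and C11-H11 break, and H9-H11 forms.

What should you expect from the structures alone? The forecaster thought that the methyl group and the bromine would roughly offset each other. It reasoned that the step should look like that of the unsubstituted diene. The forecaster reasoned that two carbon-hydrogen bonds would have to stretch substantially before the new bond and the aromatic ring paid anything back. It expected that stretching to set the climb. The forecaster expected the ring and the new bond to compensate for the two doubly allylic carbon-hydrogen bonds lost. It expected the electronic reaction energy to lie on the downhill side.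

Now you need a number, and a convention for it. Barriers are counted from the reactant at its lowest located minimum; unless something else is named they are given in electronic energy, in the gas phase, at ωB97M-V/def2-TZVP//B3LYP-D3(BJ)/def2-SVP. For this saddle point the calculation finds a barrier in electronic energy above the reactant at its lowest located minimum at ωB97M-V/def2-TZVP//B3LYP-D3(BJ)/def2-SVP in the gas phase that comes to 52.5 kcal/mol. The blind forecast of 48.0 kcal/mol for the barrier in electronic energy above the reactant at its lowest located minimum at ωB97M-V/def2-TZVP//B3LYP-D3(BJ)/def2-SVP in the gas phase was 4.5 kcal/mol too low.

Is there a second place to start the count? The path has its own reactant end, and from there you meet a barrier in electronic energy above the minimum at the reactant end of the path at ωB97M-V/def2-TZVP//B3LYP-D3(BJ)/def2-SVP in the gas phase that comes to 52.5 kcal/mol.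

What about the level of theory? With the saddle point and the minima on both sides kept as optimised at B3LYP-D3(BJ)/def2-SVP, the barrier in electronic energy above the reactant at its lowest located minimum in the gas phase comes to 48.9 kcal/mol at B3LYP-D3(BJ)/def2-SVP, 54.0 kcal/mol at B3LYP/6-31G(d), 54.7 kcal/mol at M06-2X/6-31G(d), 49.0 kcal/mol at PBE0-D3(BJ)/def2-SVP and 52.5 kcal/mol at ωB97M-V/def2-TZVP. How does each compare with the level of the geometries? Take the first comparison: set against B3LYP-D3(BJ)/def2-SVP, B3LYP/6-31G(d)//B3LYP-D3(BJ)/def2-SVP raises the barrier, counted from the reactant at its lowest located minimum, by 5.1 kcal/mol, both in electronic energy in the gas phase. Next in the row, set against B3LYP-D3(BJ)/def2-SVP, M06-2X/6-31G(d)//B3LYP-D3(BJ)/def2-SVP raises the barrier, counted from the reactant at its lowest located minimum, by 5.8 kcal/mol, both in electronic energy in the gas phase. And the third: set against B3LYP-D3(BJ)/def2-SVP, PBE0-D3(BJ)/def2-SVP//B3LYP-D3(BJ)/def2-SVP moves the barrier, counted from the reactant at its lowest located minimum, by 0.1 kcal/mol, which counts as about the same, both in electronic energy in the gas phase.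

What does a surrounding medium do? For acetonitrile, going from the gas phase to a conductor-like polarizable continuum model of acetonitrile at B3LYP-D3(BJ)/def2-SVP, in electronic energy, moves the barrier, counted from the reactant at its lowest located minimum, by 0.1 kcal/mol, which counts as about the same. The second acetonitrile model gives this: going from the gas phase to the SMD (solvation model based on density) continuum model of acetonitrile at B3LYP-D3(BJ)/def2-SVP, in electronic energy, moves the barrier, counted from the reactant at its lowest located minimum, by 0.1 kcal/mol, which counts as about the same. Toluene comes next: going from the gas phase to a conductor-like polarizable continuum model of toluene at B3LYP-D3(BJ)/def2-SVP, in electronic energy, moves the barrier, counted from the reactant at its lowest located minimum, by 0.1 kcal/mol, which counts as about the same. Its second model completes the set: going from the gas phase to the SMD (solvation model based on density) continuum model of toluene at B3LYP-D3(BJ)/def2-SVP, in electronic energy, moves the barrier, counted from the reactant at its lowest located minimum, by 0.2 kcal/mol, which counts as about the same.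

Where does the step lead? The path carries a reaction energy of 0.2 kcal/mol in electronic energy between the minima at the two ends of the path at B3LYP-D3(BJ)/def2-SVP in the gas phase. It also has a reaction energy of 2.7 kcal/mol in electronic energy between the minima at the two ends of the path at ωB97M-V/def2-TZVP//B3LYP-D3(BJ)/def2-SVP in the gas phase. The step shows a reaction energy of 3.9 kcal/mol in electronic energy between the separate, relaxed molecules of the two sides at ωB97M-V/def2-TZVP//B3LYP-D3(BJ)/def2-SVP in the gas phase. The blind forecast of -8.0 kcal/mol for the reaction energy in electronic energy between the separate, relaxed molecules of the two sides at ωB97M-V/def2-TZVP//B3LYP-D3(BJ)/def2-SVP in the gas phase was 11.9 kcal/mol too low.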